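On seeing `CO[c:6]1[n:1][n:7][cH:11][n:8][n:9]1.[CH:10]#[CH:5]>>CO[C@:6]12[N:1]=[N:7][C@H:11]([N:8]=[N:9]1)[CH:5]=[CH:10]2`, the forecaster thought of the six-membered ring as a four-atom component that would take up C5 and C10 through C6 and C11. As drawn, from left to right, this step is a Diels-Alder reaction of an azine with an alkyne. Partner A is `CO[c:6]1[n:1][n:7][cH:11][n:8][n:9]1`, which bears N1, C6, N7, N8, N9 and C11, and partner B is `[CH:10]#[CH:5]`, which bears C5 and C10. In the drawing C6 carries the methoxy group and C11 carries a hydrogen. Two bonds form, C6-C10 and C11-C5. In the product C10-C5 is drawn as a double bond, N1-N7 and N9-N8 are double bonds, and C6-N1, C6-N9, N7-C11 and N8-C11 are single bonds.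

How hard should this addition be? The forecaster reasoned that partner B would be a poor match because its highest occupied orbital should lie low. It expected a wide orbital gap and a barrier above those of electron-rich alkenes. The forecaster thought that the methoxy group on C6 would push electron density into the ring and raise the lowest unoccupied orbital of partner A. It reasoned that this would add to the barrier. The forecaster judged that counting from the complex would add a little as well.

What should the two new distances look like at the transition state? The forecaster reasoned that C11 would be the more electrophilic ring carbon because it carries only hydrogen, a ranking that is probably mistaken, as the methoxy group donates to the far carbon, C11, and leaves C6 the more electron-poor. It expected C11-C5 to be the shorter of the two. C6-C10 was expected to be the longer because, on that same premise, the methoxy group should deactivate C6.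

And the look of the transition state? The forecaster expected both forming bonds to be still some way from their final lengths. It reasoned that the ring would have begun to pucker and the alkyne to bend. It concluded that the transition state would be central along the path.

That is all the structures alone can offer, and each item now needs its number. What has to be known first is where the frontier orbitals lie. The calculation places the HOMO of partner B at -8.0 eV at B3LYP-D3(BJ)/def2-SVP and the LUMO of partner A at -3.0 eV at B3LYP-D3(BJ)/def2-SVP. On the opposite pairing it has the HOMO of partner A at -6.5 eV at B3LYP-D3(BJ)/def2-SVP and the LUMO of partner B at 1.0 eV at B3LYP-D3(BJ)/def2-SVP. The gap from the HOMO of partner B to the LUMO of partner A at B3LYP-D3(BJ)/def2-SVP, 5.0 eV, is smaller than the gap from the HOMO of partner A to the LUMO of partner B at B3LYP-D3(BJ)/def2-SVP, 7.5 eV.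

Does anything stop on the way from the complex to the product? The path has a single stage.

How high, then, is the climb? A convention comes before any figure: unless something else is named, an energy here is an electronic energy at ωB97M-V/def2-TZVP on geometries from B3LYP-D3(BJ)/def2-SVP in the gas phase and a barrier is counted from the complex of the two partners. How much does the figure depend on the method? One set of structures, the saddle point and the minima on both sides as optimised at B3LYP-D3(BJ)/def2-SVP, gives a barrier in electronic energy above the complex of the two partners in the gas phase of 21.3 kcal/mol at B3LYP-D3(BJ)/def2-SVP, 22.0 kcal/mol at B3LYP/6-31G(d), 17.3 kcal/mol at PBE0-D3(BJ)/def2-SVP, 24.1 kcal/mol at ωB97X-D/def2-SVP and 23.7 kcal/mol at ωB97M-V/def2-TZVP. The blind forecast of 23.0 kcal/mol for the barrier in electronic energy above the complex of the two partners at ωB97M-V/def2-TZVP//B3LYP-D3(BJ)/def2-SVP in the gas phase lies 0.7 kcal/mol under the calculated value and counts as a hit. Past the saddle point comes a reaction energy of -29.6 kcal/mol at ωB97M-V/def2-TZVP//B3LYP-D3(BJ)/def2-SVP in the gas phase, in electronic energy, between the minima at the two ends of the path.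

Now the geometry, one bond at a time. The optimised structure has C6-C10 at 2.18 Å at the transition state. The forecast of 2.32 Å for C6-C10 is 0.14 Å longer than the calculated value and counts as a hit. What about the ring carbon that bears the hydrogen? There the same structure has C11-C5 at 2.09 Å. The forecast of 2.18 Å for C11-C5 is 0.09 Å longer than the calculated value and counts as a hit. For scale, the finished bicycle has C6-C10 at 1.49 Å at the product end of the path and C11-C5 at 1.48 Å.

Lengths alone leave open how far the electrons have moved, and that needs a second measure. The bond orders are of Wiberg's kind, in the IAO basis and the charges are IAO charges, at B3LYP-D3(BJ)/def2-SVP. The forming bonds carry C6-C10 with a bond order of 0.30 at the transition state and C11-C5 with a bond order of 0.37. The old triple bond stands as C10-C5 with a bond order of 2.53. Around the ring the structure has C6-N1 with a bond order of 1.21, C6-N9 with a bond order of 1.18 and N9-N8 with a bond order of 1.63. Measured against the whole change, C6-C10 stands at 30% of its change in bond order, and C11-C5 stands at 35% of its change in bond order. The two forming bonds have made 32% of their change in bond order on average. The blind forecast that the transition state would be central does not hold: the transition state is early.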